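On seeing `C=CO[C@@H]1C=CCCC1` and `O=CC[C@H]1C=CCCC1`, the forecaster thought of six atoms working as one cyclic array. The labelled reaction is `C1C[C@H:3]([O:6][CH:4]=[CH2:2])[CH:8]=[CH:7]C1>>C1C[CH:3]=[CH:8][C@H:7]([CH2:2][CH:4]=[O:6])C1`. The array runs through C2, C4, O6, C3, C8 and C7. As drawn, C2-C7 forms and O6-C3 breaks. C4-O6 rises to a double bond, and so does C3-C8. C2-C4 drops to a single bond, and C8-C7 does likewise. The allyl part of the array belongs to a six-membered carbon ring, and the path treated here passes through a boat.

The forecaster reasoned that a carbon-oxygen double bond would be won at the price of a carbon-carbon double bond. The step should therefore release free energy, and the transition state was expected not to lie near the product side. For the barrier, the forecaster assumed a reference value for an open-chain ether of the same kind passing through a chair. The forecaster argued that the boat would cost extra energy on top of that reference. It reasoned that holding the allyl unit in a ring would soften this penalty, but that some of it would remain. The rigidity of the ring was expected to add a further amount. On the geometry, the forecaster pictured bond breaking running ahead of bond forming. The carbon-oxygen bond should then be clearly stretched, while the new carbon-carbon bond should still be the more distant contact of the two. The forecaster concluded that breaking and forming would balance into a central transition state.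

The calculation locates one saddle point with the six reacting atoms in a boat, and it shows a single imaginary frequency of 358i cm-1. The two ends of the array can be followed by their lengths. The path starts with O6-C3 measuring 1.44 Å at the reactant end of the path and finishes with C2-C7 measuring 1.55 Å at the product end of the path. Between them the saddle point has C2-C7 at 2.52 Å and O6-C3 at 2.09 Å at the transition state. How these two bonds share the motion across the saddle is also given: of the stretching of the two forming and breaking bonds in the imaginary mode, O6-C3 makes up 52%.

For the electronic side, the charges are IAO charges and the bond orders are of Wiberg's kind, in the IAO basis, at B3LYP-D3(BJ)/def2-SVP. The calculation gives a bond order of 0.30 for O6-C3 at the transition state and a bond order of 0.25 for C2-C7. Expressed as progress, O6-C3 has covered 67% of the way to its product bond order, and C2-C7 has covered 26% of the way to its product bond order. The four bonds of the frame stand between single and double, with a bond order of 1.44 for C4-O6, a bond order of 1.40 for C3-C8 and a bond order of 1.52 for C2-C4. The calculation also gives a bond order of 1.51 for C8-C7. As for the sequence, along the path O6-C3 changes before C2-C7, and along the path the bonds change in one stage. The oxygen atom is where the charge can be followed: the calculation gives O6 with a charge of -0.34 e at the reactant end of the path and O6 with a charge of -0.46 e at the transition state. Over both bonds, on average the two forming and breaking bonds stand at 46% of their change in bond order.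

The question of height comes next. Throughout, energies are given in free energy (harmonic, 1 M) at ωB97M-V/def2-TZVP//B3LYP-D3(BJ)/def2-SVP in the gas phase, unless something else is named, and a barrier is counted from the reactant at its lowest located minimum. The calculation gives a barrier of 37.4 kcal/mol in free energy (harmonic, 1 M) above the reactant at its lowest located minimum at ωB97M-V/def2-TZVP//B3LYP-D3(BJ)/def2-SVP in the gas phase. For the whole step it gives a reaction energy of -16.3 kcal/mol in free energy (harmonic, 1 M) between the separate, relaxed molecules of the two sides at ωB97M-V/def2-TZVP//B3LYP-D3(BJ)/def2-SVP in the gas phase. The choice of functional matters for the height: the same saddle point gives a barrier in free energy (harmonic, 1 M) above the reactant at its lowest located minimum in the gas phase of 29.8 kcal/mol at B3LYP-D3(BJ)/def2-SVP, 28.9 kcal/mol at B3LYP-D3(BJ)/def2-TZVP, 33.2 kcal/mol at PBE0-D3(BJ)/def2-TZVP, 37.7 kcal/mol at ωB97X-D/def2-SVP and 37.4 kcal/mol at ωB97M-V/def2-TZVP. As for the surroundings, going from the gas phase to a conductor-like polarizable continuum model of acetonitrile at B3LYP-D3(BJ)/def2-SVP, in electronic energy, lowers the barrier by 1.7 kcal/mol.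

The guesses can now be taken one at a time. On the forming bond: the blind forecast of 2.22 Å for C2-C7 at the transition state came out 0.30 Å too short. On the breaking bond: the forecast of 1.92 Å for O6-C3 came out 0.17 Å too short. On the place of the saddle point along the path: the blind forecast that the transition state would be central holds: the saddle point is central. On the height: the blind forecast of 34.0 kcal/mol for the barrier in free energy (harmonic, 1 M) above the reactant at its lowest located minimum at ωB97M-V/def2-TZVP//B3LYP-D3(BJ)/def2-SVP in the gas phase came out 3.4 kcal/mol too low.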